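Question: which bonds change in this step, and what margin does its barrier call for on a further step of the same class?

In `C[C:7]#[N+:9][S-:6].c1csc([CH:3]=[O:2])c1>>C[C:7]1=[N:9][S:6][O:2][C@@H:3]1c1cccs1`, a methyl group sits on C7, and C3 bears a hydrogen and a thiophene ring, joined through the ring carbon next to the ring sulfur. As drawn, from left to right, this step is a 1,3-dipolar cycloaddition of a nitrile sulfide to a carbonyl group. This way round is one of two ways in which these two partners could add; calculation alone does not settle which way such partners take in an experiment.

One reactant is the nitrile sulfide: C7 is triply bonded to N9, which carries a formal positive charge, and N9 is bonded to S6, which carries a formal negative charge. The other is an aldehyde of thiophene, with C3 doubly bonded to O2. Two bonds form: C7-C3 joins the two carbon atoms, and S6-O2 joins the sulfur end of the nitrile sulfide to the carbonyl oxygen. C7-N9 drops to a double bond, and C3-O2 drops to a single bond. The product, a five-membered ring of C7, N9, S6, O2 and C3, carries no formal charge. In it, C3 bears four different groups and is drawn with one configuration.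

Each barrier stands above the separated molecules; the structures are the gas-phase ones throughout, and a solvent model is laid on them in single-point calculations; all barriers rest on electronic energies from B3LYP-D3(BJ)/def2-SVP. This step's barrier is 15.4 kcal/mol in the gas phase and 18.1 kcal/mol in a conductor-like polarizable continuum model of toluene; the shift with the change of medium is +2.7 kcal/mol. Among the steps counted for the class, 52 in all, this change of medium moves the barrier by +1.9 kcal/mol in the median; +1.2 kcal/mol to +2.7 kcal/mol covers eight of ten steps; this step, itself not counted, lies at the upper edge of that span; most steps that come with a remark of their own, like the one given above, were kept out of such counts. When a further step of the class is taken up, to get the barrier in the conductor-like model of toluene, add 1.9 kcal/mol to the one in the gas phase, plus or minus 0.8 kcal/mol (so far does the span reach from its median); the margin is as wide as the shift scatters in the class and says nothing of a model's accuracy. With this step's own numbers the rule reads 15.4 kcal/mol plus 1.9 kcal/mol, or 17.3 kcal/mol; the barrier computed in the conductor-like model of toluene is 18.1 kcal/mol; the gap, 0.8 kcal/mol, lies inside the margin; had nothing been added, 2.7 kcal/mol would lie between the two.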